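Look at the board, everyone, and read this step from left to right: `CC[C@:2]1(c2ccc(C(C)=O)cc2)[CH2:8][C:3](=O)[O:4]1>>CC[C:2](c1ccc(C(C)=O)cc1)=[O:4].O=[C:3]=[CH2:8]`. What was the forecaster's first thought on seeing it? The forecaster pictured a four-membered lactone ring splitting across its two opposed single bonds into two carbonyl fragments. You can check the atoms yourself: C2 carries an ethyl group, an aryl ring with an acetyl group, O4 and C8, and C3 is the carbonyl carbon of the ring. On the right, the ketone keeps C2 and O4, and the ketene keeps C3 and C8.

The step drawn here, read from left to right, is a [2+2] cycloreversion of a beta-lactone to a ketene and a carbonyl compound.

What would such a split cost? The forecaster reasoned that two single bonds must be paid for, and it argued that the ketene would be a high-energy product. The forecaster concluded that both items would go straight into the barrier.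

How should the two bonds share the work? The forecaster reasoned that stretching C8-C2 would put positive charge on C2, a tertiary benzylic centre that O4 and the ethyl group should stabilise. It reasoned that negative charge on C8 would spread through C3 and its carbonyl oxygen, like that of an ester enolate. The reverse ordering would leave an acylium-like C3 and an alkoxide on O4, and the forecaster judged that far less comfortable. You would therefore expect C8-C2 stretched a long way at the transition state, while O4-C3 would have only begun to lengthen.

And the position along the path? The forecaster judged the step uphill on balance and expected the charge stabilisation to arrive before the bonds were cut through, so the transition state should sit roughly midway.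

Now open the calculation, and begin with the saddle point itself. It has a single imaginary frequency of 366i cm-1, and the path has a single stage. Of the stretching of the two breaking bonds in the imaginary mode, C8-C2 makes up 43%.

Take the carbon-carbon bond of the ring next. The path opens with C8-C2 at 1.55 Å at the reactant end of the path and arrives at C8-C2 at 2.43 Å at the transition state. The forecast of 2.25 Å for C8-C2 came out 0.18 Å too short.

What about the carbon-oxygen bond across from it? Here the path opens with O4-C3 at 1.37 Å at the reactant end of the path and arrives at O4-C3 at 1.61 Å at the transition state. The forecast of 1.80 Å for O4-C3 came out 0.19 Å too long.

How far has each bond come? A word on the measures: charges are IAO charges and bond orders are Wiberg bond orders in the IAO basis, at B3LYP-D3(BJ)/def2-SVP. The two bonds on their way out stand at C8-C2 with a bond order of 0.28 at the transition state and O4-C3 with a bond order of 0.61. The other two links of the ring show C8-C3 with a bond order of 1.37 and C2-O4 with a bond order of 1.27. C8-C2 has made 71% of its change in bond order, and O4-C3 has made 42% of its change in bond order. C8-C2 is further along than O4-C3 at the transition state. The two breaking bonds have made 57% of their change in bond order on average at the transition state. The blind forecast that the transition state would be central holds: the transition state is central.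

Finally, the energy. What follows is enthalpy at B3LYP-D3(BJ)/def2-TZVP on geometries from B3LYP-D3(BJ)/def2-SVP in the gas phase wherever nothing else is named, with each barrier counted from the reactant at its lowest located minimum. What does the whole step cost? The step carries a reaction energy in enthalpy between the separate, relaxed molecules of the two sides at B3LYP-D3(BJ)/def2-TZVP//B3LYP-D3(BJ)/def2-SVP in the gas phase that comes to 17.4 kcal/mol. Does a solvent continuum move the barrier? Going from the gas phase to the SMD (solvation model based on density) continuum model of acetonitrile at B3LYP-D3(BJ)/def2-SVP, in electronic energy, moves the barrier, counted from the reactant at its lowest located minimum, by 0.5 kcal/mol, which counts as about the same. Going from the gas phase to the SMD (solvation model based on density) continuum model of toluene at B3LYP-D3(BJ)/def2-SVP, in electronic energy, moves the barrier, counted from the reactant at its lowest located minimum, by 0.5 kcal/mol, which counts as about the same. So how high is the barrier itself? The barrier in enthalpy above the reactant at its lowest located minimum in the gas phase, always with the saddle point and the minima on both sides as optimised at B3LYP-D3(BJ)/def2-SVP, comes to 45.9 kcal/mol at B3LYP-D3(BJ)/def2-SVP, 54.3 kcal/mol at M06-2X/6-31G(d), 54.1 kcal/mol at ωB97X-D/6-311+G(d,p), 56.4 kcal/mol at ωB97X-D/def2-SVP and 43.2 kcal/mol at B3LYP-D3(BJ)/def2-TZVP. The blind forecast of 49.0 kcal/mol for the barrier in enthalpy above the reactant at its lowest located minimum at B3LYP-D3(BJ)/def2-TZVP//B3LYP-D3(BJ)/def2-SVP in the gas phase came out 5.8 kcal/mol too high. For steps of this kind the more reliable ωB97M-V/def2-TZVP puts the reaction energy about 7 kcal/mol higher than B3LYP-D3(BJ)/def2-TZVP does, which would make it about +24 kcal/mol in enthalpy for this step.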